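I read the drawing first: `O=c1o[cH:3][cH:6][cH:7][cH:9]1.CO/[CH:2]=[CH:5]/C#N>>CO[C@@H:2]1[C@@H:3]2OC(=O)[C@@H:9]([CH:7]=[CH:6]2)[C@H:5]1C#N`. C3 carries the ring oxygen. C9 stands next to the lactone carbonyl. C2 carries the methoxy group, and C5 carries the cyano group. Two bonds form, C9-C5 and C3-C2. C5-C2, C3-C6 and C7-C9 drop to single bonds, and C7-C6 rises to a double bond.

As drawn, from left to right, this step is a Diels-Alder reaction of a 2-pyrone with an alkene.

I take the forecaster's reading now, before any number. The forecaster reasoned that the ring oxygen would push density in and that the carbonyl would pull it out again. It expected the ring to lose some delocalisation as C3 and C9 pyramidalise. The forecaster judged that neither partner would be strongly activated. It concluded that the barrier should sit somewhat above that of an ordinary activated pair. The forecaster reasoned that turning two pi bonds into two sigma bonds would release much energy. It expected the lost ring conjugation and the new lactone bridge to pay some of that back. The forecaster concluded that the step should be moderately downhill.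

Now I ask how high the barrier is. I fix the terms first: energies are given in electronic energy at ωB97M-V/def2-TZVP//B3LYP-D3(BJ)/def2-SVP in the gas phase and a barrier is counted from the separated molecules, unless something else is named. The calculation gives a barrier that comes to 26.6 kcal/mol in electronic energy above the separated molecules at ωB97M-V/def2-TZVP//B3LYP-D3(BJ)/def2-SVP in the gas phase. The blind forecast of 24.0 kcal/mol for the barrier in electronic energy above the separated molecules at ωB97M-V/def2-TZVP//B3LYP-D3(BJ)/def2-SVP in the gas phase turned out 2.6 kcal/mol too low.

I go through the kinds of energy one at a time. Zero-point energy is the vibrational energy that a molecule keeps even at absolute zero. With that term included, I write a barrier that comes to 27.8 kcal/mol in electronic energy with zero-point energy above the separated molecules at ωB97M-V/def2-TZVP//B3LYP-D3(BJ)/def2-SVP in the gas phase. Enthalpy comes next, and I note a barrier that comes to 27.1 kcal/mol in enthalpy above the separated molecules at ωB97M-V/def2-TZVP//B3LYP-D3(BJ)/def2-SVP in the gas phase. Now free energy, where I find a barrier that comes to 41.5 kcal/mol in free energy (harmonic, 1 atm) above the separated molecules at ωB97M-V/def2-TZVP//B3LYP-D3(BJ)/def2-SVP in the gas phase. I treat the low modes after Grimme and have a barrier that comes to 41.8 kcal/mol in free energy (low modes after Grimme, 1 atm) above the separated molecules at ωB97M-V/def2-TZVP//B3LYP-D3(BJ)/def2-SVP in the gas phase. I change the standard state and reach a barrier that comes to 39.6 kcal/mol in free energy (harmonic, 1 M) above the separated molecules at ωB97M-V/def2-TZVP//B3LYP-D3(BJ)/def2-SVP in the gas phase. I bring the low modes after Grimme back in and settle on a barrier that comes to 39.9 kcal/mol in free energy (low modes after Grimme, 1 M) above the separated molecules at ωB97M-V/def2-TZVP//B3LYP-D3(BJ)/def2-SVP in the gas phase.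

Next I swap the method and leave the geometries alone. Keeping the structures of the saddle point and of the minima on both sides as B3LYP-D3(BJ)/def2-SVP gave them, the barrier in electronic energy above the separated molecules in the gas phase is 23.1 kcal/mol at B3LYP-D3(BJ)/def2-SVP, 22.5 kcal/mol at M06-2X/6-31G(d), 27.4 kcal/mol at ωB97X-D/6-311+G(d,p) and 26.6 kcal/mol at ωB97M-V/def2-TZVP. I compare the methods one by one: in electronic energy in the gas phase, the change from B3LYP-D3(BJ)/def2-SVP to M06-2X/6-31G(d)//B3LYP-D3(BJ)/def2-SVP moves the barrier, counted from the separated molecules, by 0.6 kcal/mol: the two values count as about the same. In the other comparison, in electronic energy in the gas phase, the change from B3LYP-D3(BJ)/def2-SVP to ωB97X-D/6-311+G(d,p)//B3LYP-D3(BJ)/def2-SVP raises the barrier, counted from the separated molecules, by 4.3 kcal/mol.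

Last, I ask where the step leads. The path shows a reaction energy of -11.0 kcal/mol in electronic energy between the minima at the two ends of the path at ωB97M-V/def2-TZVP//B3LYP-D3(BJ)/def2-SVP in the gas phase. I note a reaction energy of -2.7 kcal/mol in electronic energy between the minima at the two ends of the path at B3LYP-D3(BJ)/def2-SVP in the gas phase. I also record a reaction energy of -21.7 kcal/mol in electronic energy between the separate, relaxed molecules of the two sides at ωB97M-V/def2-TZVP//B3LYP-D3(BJ)/def2-SVP in the gas phase. The blind forecast of -21.0 kcal/mol for the reaction energy in electronic energy between the separate, relaxed molecules of the two sides at ωB97M-V/def2-TZVP//B3LYP-D3(BJ)/def2-SVP in the gas phase turned out 0.7 kcal/mol too high, which counts as a hit.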